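Here are the bonds to make and break, by their labels, in the reaction `O=[N+]([O-])c1ccc([C:9](=[O:3])[SiH3:5])cc1>>O=[N+]([O-])c1ccc([C:9][O:3][SiH3:5])cc1`: Si5-O3 forms and Si5-C9 breaks. The step drawn here, read from left to right, is a 1,2-shift of silicon from carbon to oxygen in an acylsilane.

Start on the left, with the reactant. What do you see at C9? You see a carbonyl carbon: C9 carries a double bond to O3, a single bond to Si5 and a single bond to a benzene ring. O3 has no other neighbour. And what does Si5 carry? Three hydrogens, with C9 as its fourth neighbour.

Now look around the ring. It has six carbons and bears two substituents, C9 and a nitro group, para to each other; the other four ring carbons carry hydrogen. The nitro group is drawn with one nitrogen-oxygen double bond, one nitrogen-oxygen single bond to a negatively charged oxygen, and a positive charge on nitrogen. None of its atoms carries a label, and you will find none of its bonds among those that change.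

Which other bond do you have to watch? Look at C9-O3, the link between the two atoms that Si5 connects in the course of the step. C9-O3 drops to a single bond.

So what is new on the right? O3 now bridges C9 and Si5 through the new Si5-O3 bond. C9 has lost its silicon and has the ring carbon and O3 as its only neighbours, with nothing drawn in place of Si5: it is a carbene carbon.

Gas phase, electronic energies, barriers from the reactant at its lowest located minimum; the geometries come from B3LYP-D3(BJ)/def2-SVP. Between B3LYP/def2-SVP and B3LYP-D3(BJ)/def2-SVP this step's barrier moves by +1.4 kcal/mol: from 34.7 kcal/mol to 36.1 kcal/mol. Over 41 steps of the class, computed alike, that change has a median of +1.4 kcal/mol; its middle eight tenths run from +0.5 kcal/mol to +2.1 kcal/mol: this step lies inside that span. What to allow for on a next step of this class computed alike: 0.9 kcal/mol around the barrier at B3LYP/def2-SVP with the class's median added, as in eight of ten or more of these steps. For this step too the sum came within the allowance: 36.1 kcal/mol, 0.0 kcal/mol from its barrier at B3LYP-D3(BJ)/def2-SVP; without the median added the miss is 1.4 kcal/mol; this step is itself among the 41 steps counted.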